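What comes to mind first on seeing `C[C:6](O)=[O:2].N[C:1](=O)[C:9](=O)[NH2:7]>>C[C:6](O)([OH:2])[C:1](N)=O.O=[C:9]=[NH:7]`? The forecaster thought of the single bond between the two carbonyl carbons. It reasoned that breaking such a bond should be costly.

Before going further, one has to know which atoms sit where. Partner A is `N[C:1](=O)[C:9]([NH2:7])=O`, which bears C1, N7, H7 and C9, and partner B is `C[C:6](=[O:2])O`, which bears O2 and C6. In partner A, C1 and C9 are joined, and each of them carries a doubly bonded oxygen and a nitrogen. The nitrogen on C9 is N7, which bears H7. In partner B, C6 carries a methyl group, a hydroxyl group and the doubly bonded O2. Across the arrow, two bonds form, C6-C1 and O2-H7, and two break, C9-C1 and N7-H7. C9-N7 rises to a double bond and C6-O2 drops to a single bond. The reacting atoms C1, C9, N7, H7, O2 and C6 form a ring of six atoms at the transition state.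

What does that ask of the atoms on the acid side? The forecaster reasoned that C6 would have to go from trigonal to tetrahedral while O2 lost its double-bond character. It expected no real help from the groups on C6. The forecaster expected the step as a whole to cost energy because the product carries two hydroxyl groups on one carbon. It reasoned that this cost should push the transition state toward the product side. And the breaking bonds? The forecaster expected C9-C1 to be substantially broken at the transition state. It expected H7 to lean away from N7 toward O2. The forecaster concluded that the transition state should be late. It expected a barrier that would carry all of these costs.

Now to what can be checked. Any height needs a zero and a level, and here unless something else is named, an energy here is an electronic energy at ωB97M-V/def2-TZVP on geometries from B3LYP-D3(BJ)/def2-SVP in the gas phase, and a barrier is counted from the separated molecules. What does the step as a whole come to? The calculation has a reaction energy of 20.6 kcal/mol in electronic energy between the separate, relaxed molecules of the two sides at ωB97M-V/def2-TZVP//B3LYP-D3(BJ)/def2-SVP in the gas phase. Which of the two partners pays for reaching the saddle point? Here the electronic distortion energy of partner A at B3LYP-D3(BJ)/def2-SVP in the gas phase, 113.2 kcal/mol, is larger than that of partner B, 20.8 kcal/mol. The balance with the attraction between them is plain: the 113.2 kcal/mol of electronic energy to distort partner A, the 20.8 kcal/mol of electronic energy to distort partner B and the electronic interaction energy of -61.8 kcal/mol between them add up to the barrier of 72.2 kcal/mol in electronic energy above the separated molecules at B3LYP-D3(BJ)/def2-SVP in the gas phase. The height of that saddle point is the next question, and on the geometries optimised at B3LYP-D3(BJ)/def2-SVP, the saddle point's and those of the minima on both sides, the barrier in electronic energy above the separated molecules in the gas phase comes to 72.2 kcal/mol at B3LYP-D3(BJ)/def2-SVP, 78.4 kcal/mol at M06-2X/def2-TZVP and 81.0 kcal/mol at ωB97M-V/def2-TZVP. The blind forecast of 60.0 kcal/mol for the barrier in electronic energy above the separated molecules at ωB97M-V/def2-TZVP//B3LYP-D3(BJ)/def2-SVP in the gas phase came out 21.0 kcal/mol too low.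

Is this saddle point a genuine one, and what lies on either side of it? The optimised structure has a single imaginary frequency of 749i cm-1, and the path runs in one stage. What carries the motion across it? Of the stretching of the four forming and breaking bonds in the imaginary mode, N7-H7 makes up 36%.

Next, the bond that gives way between the two carbonyl carbons. Along the path it starts with a C9-C1 distance of 1.55 Å at the reactant end of the path and then stands at a C9-C1 distance of 2.11 Å at the transition state. The forecast of 2.05 Å for C9-C1 came out 0.06 Å too short, which counts as a hit.

The hydrogen needs the same check. Its bond to nitrogen starts with an N7-H7 distance of 1.03 Å at the reactant end of the path and then stands at an N7-H7 distance of 1.46 Å at the transition state. The forecast of 1.30 Å for N7-H7 came out 0.16 Å too short.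

What of the new bonds? The saddle point has a C6-C1 distance of 2.12 Å and an O2-H7 distance of 1.07 Å. The finished product has a C6-C1 distance of 1.55 Å at the product end of the path and an O2-H7 distance of 0.98 Å.

Distances alone give no common scale, so two further quantities come in. The charges are IAO charges and the bond orders are of Wiberg's kind, in the IAO basis, at B3LYP-D3(BJ)/def2-SVP. Does charge cross between the partners? The orbitals are the place to start: the gap from the HOMO of partner B to the LUMO of partner A at B3LYP-D3(BJ)/def2-SVP, 6.6 eV, is smaller than the gap from the HOMO of partner A to the LUMO of partner B at B3LYP-D3(BJ)/def2-SVP, 6.9 eV. At the saddle point, partner A has given up 0.03 e of charge at the transition state, and partner B has taken up 0.03 e of charge at the transition state. Locally, on the atoms of the new bond, the path runs from a charge of 0.38 e on C1 at the reactant end of the path to a charge of 0.26 e on C1 at the transition state. It also runs from a charge of 0.55 e on C6 at the reactant end of the path to a charge of 0.47 e on C6 at the transition state.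

What remains is the look of the saddle point as a whole. The bond order of O2-H7 at the transition state, 0.58, is larger than that of C6-C1, 0.36, and the bond order of C9-C1 at the transition state, 0.32, and that of N7-H7, 0.29, are about the same. For the new bonds, C6-C1 has made 40% of its change in bond order at the transition state, and O2-H7 has made 70% of its change in bond order. C9-C1 has made 64% of its change in bond order, and N7-H7 has made 65% of its change in bond order. The four forming and breaking bonds have made 60% of their change in bond order on average, with a synchronicity of 0.89 at the transition state. The blind forecast that the transition state would be late does not hold: the transition state is central.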